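`C[C:9]1=[CH:7][CH:8]=[C:5](c2ccc(Br)cc2)[CH2:2][S:1](=O)(=O)[CH2:4]1>>C[C:9](/[CH:7]=[CH:8]\[C:5](c1ccc(Br)cc1)=[CH2:2])=[CH2:4].O=[S:1]=O`

`C[C:9]1=[CH:7][CH:8]=[C:5](c2cc(F)cc(F)c2)[CH2:2][S:1](=O)(=O)[CH2:4]1>>C[C:9](/[CH:7]=[CH:8]\[C:5](c1cc(F)cc(F)c1)=[CH2:2])=[CH2:4].O=[S:1]=O`

Each of the two reactions drawn here, read from left to right, is a cheletropic loss of sulfur dioxide from a 2,7-dihydrothiepine 1,1-dioxide to a hexa-1,3,5-triene whose middle double bond is cis along the chain.

One aryl group on C5 separates the two reactions: the 4-bromophenyl member carries a phenyl ring with a bromine atom para to C5, and the 3,5-difluorophenyl member carries a phenyl ring with a fluorine atom at each meta position. Everything else in the drawings is identical. Each starting molecule is a seven-membered ring of six carbons and one sulfur. The sulfur, S1, bears two oxygens and sits between the methylene carbons C2 and C4. Walking round the ring from C2, you pass C5, C8, C7 and C9 and arrive at C4. The ring holds two double bonds, C5-C8 and C7-C9, linked through the single bond C8-C7. C9 bears a methyl group.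

In both members, C2-S1 and C4-S1 break, and no new bond forms between atoms that were previously unconnected. Along the carbon chain, C2-C5, C8-C7 and C9-C4 each rise to a double bond, while C5-C8 and C7-C9 each drop to a single bond.

The aryl group stands next to a reacting atom: C5 is bonded to C2, one end of a breaking bond. The bromine and the two fluorines sit out on the aryl ring, beyond C5. The products are sulfur dioxide and an open-chain triene with methylene ends at C2 and C4, the aryl group on C5 and the methyl group on C9.

One set of geometries, from B3LYP-D3(BJ)/def2-SVP, serves both levels; a gap is called only where it is larger than 1.0 kcal/mol; electronic energy and the gas phase hold for every barrier here; a barrier means, for both members, the height above the reactant at its lowest located minimum.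

The 4-bromophenyl member's barrier stands at 37.0 kcal/mol and the 3,5-difluorophenyl member's at 35.9 kcal/mol at M06-2X/def2-TZVP: the 3,5-difluorophenyl member has the lower one, by 1.1 kcal/mol.

At ωB97M-V/def2-TZVP the barrier is 39.7 kcal/mol for the 4-bromophenyl member and 38.5 kcal/mol for the 3,5-difluorophenyl member; the 3,5-difluorophenyl member's is the lower by 1.2 kcal/mol.

The 4-bromophenyl member's barrier moves by +2.7 kcal/mol from M06-2X/def2-TZVP to ωB97M-V/def2-TZVP, the 3,5-difluorophenyl member's by +2.6 kcal/mol; the 3,5-difluorophenyl member's barrier less the 4-bromophenyl member's makes a gap of -1.1 kcal/mol before the change and of -1.2 kcal/mol after, a move of 0.1 kcal/mol.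

For the 128 pairs counted in this class, which 92 reactions make up, a barrier's move has a median size of 2.8 kcal/mol, a gap's move one of 0.1 kcal/mol, and eight of ten gaps move by no more than 0.2 kcal/mol; where the gap is called at M06-2X/def2-TZVP, in 71 pairs, the order holds at ωB97M-V/def2-TZVP in 66, turns in none and is too close to call in 5; this pair is among those counted.

When a further pair of the class is taken up, take the gap at M06-2X/def2-TZVP as the estimate of the gap at ωB97M-V/def2-TZVP, usually to within 0.2 kcal/mol; the barriers themselves move at least twice as far: 2.8 kcal/mol in the median against 0.1 kcal/mol; what is counted is how the change of level carries through a pair, not the error of either level.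

Here the gap moves by 0.1 kcal/mol and so lies within the 0.2 kcal/mol that eight of ten keep; and the order stands: the lower barrier is the 3,5-difluorophenyl member's at M06-2X/def2-TZVP and at ωB97M-V/def2-TZVP.

How often such an estimate holds was counted on some computed cases of the class; for further cases it may hold less often.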